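I look at the drawing before anything else: `C[C:9][Cl:8].COC[SiH:2](C)C>>COC[Si:2](C)(C)[C@@H:9](C)[Cl:8]`. C9 carries a methyl group and Cl8, and it has no other substituent. Si2 carries H2, two methyl groups and a methoxymethyl group. In the product, Si2 and the former H2 both sit on C9. I commit to the bond changes now: C9-Si2 forms, C9-H2 forms, Si2-H2 breaks. Two bonds form and one breaks.

That scheme is shared by all four members. The molecule `C[C]Cl` stays the same throughout, and the variation sits on Si2, directly at a reacting atom. What stands there in the others? I read `C[SiH:2](C)c1cccc(Cl)c1`, `C[SiH:2](C)c1cccc(C(F)(F)F)c1` and `Cc1ccc([SiH:2](C)C)cc1`. I sort the members by the atom joined to Si2. Three put a ring carbon there. In the 3-chlorophenyl and 3-(trifluoromethyl)phenyl members, the ring substituent stands meta to silicon. In the 4-methylphenyl member, the methyl group stands para to silicon. The methoxymethyl member stands apart as drawn: a methylene lies between Si2 and the oxygen, and it has no ring.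

Two questions are open. How high is each barrier? Which other quantity changes from member to member along with it?

Now I need energies. The level is ωB97M-V/def2-TZVP//B3LYP-D3(BJ)/def2-SVP in the gas phase and the energies are given in electronic energy, unless something else is named; a barrier is counted from the separated molecules. I set the chain member beside a ring member: the barrier in electronic energy above the separated molecules at ωB97M-V/def2-TZVP//B3LYP-D3(BJ)/def2-SVP in the gas phase for the methoxymethyl member, -3.3 kcal/mol, is higher than that for the 3-chlorophenyl member, -4.4 kcal/mol. Two ring members remain, and the barrier in electronic energy above the separated molecules at ωB97M-V/def2-TZVP//B3LYP-D3(BJ)/def2-SVP in the gas phase for the 3-(trifluoromethyl)phenyl member, -4.5 kcal/mol, and that for the 4-methylphenyl member, -4.3 kcal/mol, are about the same. Across the four, the calculation gives a range of 1.2 kcal/mol between the lowest and the highest value of the barrier in electronic energy above the separated molecules at ωB97M-V/def2-TZVP//B3LYP-D3(BJ)/def2-SVP in the gas phase in the series.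

I take one quantity at a time, and the reaction energy comes next. In rising order of the reaction energy in electronic energy between the separate, relaxed molecules of the two sides at ωB97M-V/def2-TZVP//B3LYP-D3(BJ)/def2-SVP in the gas phase: the 4-methylphenyl member, -92.3 kcal/mol, and the 3-(trifluoromethyl)phenyl member, -92.0 kcal/mol, and the 3-chlorophenyl member, -91.9 kcal/mol, and the methoxymethyl member, -91.6 kcal/mol, about the same.

Now a length. C9-H2 is the bond that brings H2 onto C9. In rising order of the length of C9-H2 at the transition state: the methoxymethyl member, 1.99 Å; the 4-methylphenyl member, 2.10 Å, and the 3-(trifluoromethyl)phenyl member, 2.11 Å, and the 3-chlorophenyl member, 2.12 Å, about the same.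

I put the same question to the other new bond. The optimised saddle points carry C9-Si2 at 2.69 Å at the transition state of the methoxymethyl member and C9-Si2 at 2.72 Å at the transition state of the 3-(trifluoromethyl)phenyl member. For the two remaining members I read C9-Si2 at 2.76 Å at the transition state of the 3-chlorophenyl member and C9-Si2 at 2.77 Å at the transition state of the 4-methylphenyl member. And the bond that breaks? In the chain member I find Si2-H2 at 1.51 Å at the transition state of the methoxymethyl member.

Where on the path do these saddle points stand? Bond orders are Wiberg bond orders in the IAO basis, at B3LYP-D3(BJ)/def2-SVP. The transition state is early in all four members.

How far have the three bonds come in each member? On average the three forming and breaking bonds stand at 16% of their change in bond order at the transition state of the methoxymethyl member, and on average the three forming and breaking bonds stand at 13% of their change in bond order at the transition state of the 3-(trifluoromethyl)phenyl member. For the other two, on average the three forming and breaking bonds stand at 13% of their change in bond order at the transition state of the 4-methylphenyl member, and on average the three forming and breaking bonds stand at 12% of their change in bond order at the transition state of the 3-chlorophenyl member.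

How evenly do they change? The calculation reports a synchronicity of 0.92 at the transition state of the methoxymethyl member and a synchronicity of 0.94 at the transition state of the 4-methylphenyl member.

I check one pair of bonds in the chain member: at the transition state of the methoxymethyl member, Si2-H2 and C9-H2 are about equally far along. I check one pair in a ring member too, and at the transition state of the 4-methylphenyl member, C9-Si2 and Si2-H2 are about equally far along.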